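The structures as drawn already fix most of what has to happen. In `CO[C:5](C)=[C:8]=O` the atom C5 carries a methoxy group and a methyl group and is joined by a double bond to C8, which in turn carries a doubly bonded oxygen. In `[O:1]=[CH:7]C(F)F` the carbonyl carbon C7 carries a hydrogen and a difluoromethyl group, and its double bond runs to O1. The two molecules combine to give `CO[C@@:5]1(C)[C:8](=O)[O:1][C@@H:7]1C(F)F`. This product holds a four-membered ring. The ring runs through C5, C8, O1 and C7 in that sequence, and C8 keeps its doubly bonded oxygen outside the ring. C5 retains the methoxy and methyl groups, and C7 retains its hydrogen and the difluoromethyl group. Reading the two sides against each other, C5-C7 and C8-O1 form, while C5-C8 and C7-O1 each drop to a single bond.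

From the structures alone, the forecaster reasoned that the methoxy group would make C5 a good nucleophile, but it mistook the cause: the ketene oxygen is what makes C5 the nucleophilic carbon, while the methoxy group donates π density towards C8. It reasoned that the difluoromethyl group would make C7 a good electrophile. The forecaster thought that this push and pull would narrow the gap between the two bond-forming events. It still argued that C8 would be the more reactive site and that O1 would need little reorganisation to reach it, so the attack of O1 on C8 should begin first. The forecaster reasoned that matching polarization in the two partners would give a lower barrier than unactivated partners would. It expected a central transition state and a path in one stage, with a single continuous descent to the ring.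

For the path that comes next, energies are given in electronic energy at B3LYP-D3(BJ)/def2-SVP in the gas phase, unless something else is named, and a barrier is counted from the complex of the two partners. Throughout, by bond order is meant the Wiberg bond order in the IAO basis. The atoms to watch are the two pairs that end up bonded, C5 with C7 and C8 with O1. 2% into the stretch of the path in which the bonds change, the electronic energy at B3LYP-D3(BJ)/def2-SVP in the gas phase stands at 12.0 kcal/mol above the complex of the two partners; C5-C7 is 2.54 Å long (bond order 0.09), C8-O1 is 2.51 Å long (0.05).

The next question is where the saddle point lies on this stretch. The transition state comes at 25% of the stretch of the path in which the bonds change. The blind forecast that the transition state would be central does not hold: judged by how far the bond changes have come, the transition state is early. How high does the saddle point stand? The calculation finds a barrier of 18.1 kcal/mol in electronic energy above the complex of the two partners at B3LYP-D3(BJ)/def2-SVP in the gas phase. Beside it stands a barrier of 19.3 kcal/mol in electronic energy above the complex of the two partners at ωB97M-V/def2-TZVP//B3LYP-D3(BJ)/def2-SVP in the gas phase. On the height of the climb, the blind forecast of 14.0 kcal/mol for the barrier in electronic energy above the complex of the two partners at B3LYP-D3(BJ)/def2-SVP in the gas phase came out 4.1 kcal/mol too low.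

Do the two new bonds change in sequence? The midpoints of their changes are the place to look. C5-C7 is half changed at 39% of the stretch of the path in which the bonds change, and C8-O1 is half changed at 41% of that stretch. As to the sequence, the blind forecast that C8-O1 would change before C5-C7 along the path stays open: the calculation does not settle it.

Further down the path, the same two pairs of atoms are again the ones to read. 76% into the stretch of the path in which the bonds change, the electronic energy at B3LYP-D3(BJ)/def2-SVP in the gas phase stands at 17.5 kcal/mol below the complex of the two partners; C5-C7 is 1.65 Å long (bond order 0.84), C8-O1 is 1.41 Å long (0.92). The blind forecast that the path would run in one stage holds: the path runs in one stage.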